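Here is my step, `COC/[CH:8]=[CH:7]/[CH:6]=[CH2:4].O=C[C:1](F)=[CH2:5]>>COC[C@H:8]1[CH:7]=[CH:6][CH2:4][CH2:5][C@:1]1(F)C=O`: how close can someone get to it from the structures alone?

The forecaster reasoned that the aldehyde group and the fluorine on C1 would leave the unsubstituted C5 as the most electron-poor position. It reasoned that the unsubstituted terminus C4 should be the most nucleophilic atom of the other molecule. The forecaster concluded that these two atoms should approach more closely and that C4-C5 would be the more advanced bond. The forecaster reasoned that C8-C1 would trail since it would join the carbon bearing the methoxymethyl group to a carbon that must become quaternary. The forecaster guessed a length for each forming bond with C4-C5 the shorter of the two. The forecaster judged that a moderate pairing of donor and acceptor and the double substitution on C1 would keep the transition state midway along the path. The forecaster expected the substitution on C1 to add to the barrier and guessed its height in electronic energy from the separated molecules.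

Now let us go to the calculation, one question at a time. The step drawn here, read from left to right, is a Diels-Alder reaction. Partner A is `[CH2:4]=[CH:6]/[CH:7]=[CH:8]/COC`, which bears C4, C6, C7 and C8, and partner B is `[CH2:5]=[C:1](F)C=O`, which bears C1 and C5. Reading the drawn structures, two new bonds form, C4-C5 and C8-C1. C6-C7 rises to a double bond, while C4-C6, C7-C8 and C5-C1 each drop to a single bond.

Start with the lengths of the two new bonds. The optimised saddle point has C4-C5 at 2.06 Å at the transition state; the forecast of 2.15 Å for C4-C5 is 0.09 Å longer than the calculated value and counts as a hit. At the other new bond the same structure has C8-C1 at 2.57 Å. The forecast of 2.45 Å for C8-C1 is 0.12 Å shorter than the calculated value and counts as a hit. For a yardstick, look at the finished ring, with C4-C5 at 1.53 Å at the product end of the path and C8-C1 at 1.54 Å.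

Lengths are one measure, and bond orders give us a second one. Here by bond order is meant the Wiberg bond order in the IAO basis, by charge the IAO charge, at B3LYP-D3(BJ)/def2-SVP. Reading the saddle point this way, the bond order of C8-C1 at the transition state, 0.20, is smaller than that of C4-C5, 0.46. Among the bonds of the old framework the calculation has C6-C7 with a bond order of 1.35 at the transition state, C4-C6 with a bond order of 1.45 and C7-C8 with a bond order of 1.56. Alongside them stands C5-C1 with a bond order of 1.42.

How far along the path does that put us? C4-C5 has covered 45% of the way to its product bond order, and C8-C1 has covered 21% of the way to its product bond order. On average the two forming bonds stand at 33% of their change in bond order. The blind forecast that the transition state would be central does not hold: the transition state is early. Along the path the bonds change in one stage.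

Next we need the energies, so let me fix the convention: unless something else is named, an energy here is an electronic energy at ωB97M-V/def2-TZVP on geometries from B3LYP-D3(BJ)/def2-SVP in the gas phase and a barrier is counted from the separated molecules. Between the frontier orbitals of the two partners, the gap from the HOMO of partner B to the LUMO of partner A at B3LYP-D3(BJ)/def2-SVP, 6.6 eV, is larger than the gap from the HOMO of partner A to the LUMO of partner B at B3LYP-D3(BJ)/def2-SVP, 4.1 eV. On charge, partner A has given up 0.13 e of charge at the transition state, and partner B has taken up 0.13 e of charge at the transition state. Reaching the saddle-point shapes has its price, and the electronic distortion energy of partner A at B3LYP-D3(BJ)/def2-SVP in the gas phase, 20.0 kcal/mol, is larger than that of partner B, 10.1 kcal/mol. The accounts of that price close like this: the 20.0 kcal/mol of electronic energy to distort partner A, the 10.1 kcal/mol of electronic energy to distort partner B and the electronic interaction energy of -20.9 kcal/mol between them add up to the barrier of 9.2 kcal/mol in electronic energy above the separated molecules at B3LYP-D3(BJ)/def2-SVP in the gas phase. The ring closure as a whole delivers a -50.8 kcal/mol reaction energy between the separate, relaxed molecules of the two sides, in electronic energy at ωB97M-V/def2-TZVP//B3LYP-D3(BJ)/def2-SVP in the gas phase. What remains is the climb to the saddle point, and the calculation gives a barrier of 17.4 kcal/mol above the separated molecules, in electronic energy at ωB97M-V/def2-TZVP//B3LYP-D3(BJ)/def2-SVP in the gas phase. The blind forecast of 19.0 kcal/mol for the barrier in electronic energy above the separated molecules at ωB97M-V/def2-TZVP//B3LYP-D3(BJ)/def2-SVP in the gas phase lies 1.6 kcal/mol over the calculated value and counts as a hit.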